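Two bonds break in `CC(C)O[C:7]1=[CH:6][C@H:8](C)[S:3](=O)(=O)[CH2:2]1>>CC(C)O[C:7](/[CH:6]=[CH:8]/C)=[CH2:2].O=[S:3]=O`: C8-S3 and C2-S3. C8-C6 rises to a double bond. C7-C2 rises to a double bond as well. C6-C7 drops to a single bond. S3 leaves the ring with both of its oxygens, as `O=[S:3]=O`. The five-membered ring of the reactant holds S3, C2, C7, C6 and C8; C7 carries the isopropoxy group and C8 the methyl group. The step drawn here, read from left to right, is a cheletropic loss of sulfur dioxide from a 3-sulfolene to a diene.

Where do the geometries come from? The saddle point and the minima on both sides were optimised at B3LYP-D3(BJ)/def2-SVP in the gas phase. Every other level here is a single point on those geometries. Three questions stay open. How high is the barrier at the geometry's own level? What do the other levels give for the same structures? How far does each stand from the geometry's own level?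

Take the barrier at the geometry's own level. Unless something else is named, an energy here is an electronic energy at B3LYP-D3(BJ)/def2-SVP in the gas phase, and a barrier is counted from the reactant at its lowest located minimum. For the breaking of both carbon-sulfur bonds, the calculation finds a barrier of 17.5 kcal/mol in electronic energy above the reactant at its lowest located minimum at B3LYP-D3(BJ)/def2-SVP in the gas phase.

What do the single points give for this saddle point? The first of them yields a barrier of 27.7 kcal/mol in electronic energy above the reactant at its lowest located minimum at M06-2X/6-31G(d)//B3LYP-D3(BJ)/def2-SVP in the gas phase. The same method with the other basis set brings a barrier of 29.6 kcal/mol in electronic energy above the reactant at its lowest located minimum at M06-2X/def2-TZVP//B3LYP-D3(BJ)/def2-SVP in the gas phase. Another method gives a barrier of 28.6 kcal/mol in electronic energy above the reactant at its lowest located minimum at PBE0-D3(BJ)/def2-TZVP//B3LYP-D3(BJ)/def2-SVP in the gas phase. The next in the series yields a barrier of 31.2 kcal/mol in electronic energy above the reactant at its lowest located minimum at ωB97M-V/def2-TZVP//B3LYP-D3(BJ)/def2-SVP in the gas phase. The series closes with a barrier of 26.2 kcal/mol in electronic energy above the reactant at its lowest located minimum at ωB97X-D/6-311+G(d,p)//B3LYP-D3(BJ)/def2-SVP in the gas phase.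

What separates the two sides of the step, with `CC(C)OC1=C[C@H](C)S(=O)(=O)C1` on one side and `C=C(/C=C/C)OC(C)C` beside `O=S=O` on the other? The geometry's own level has a reaction energy in electronic energy between the separate, relaxed molecules of the two sides at B3LYP-D3(BJ)/def2-SVP in the gas phase that comes to 7.7 kcal/mol. The first single point yields a reaction energy in electronic energy between the separate, relaxed molecules of the two sides at M06-2X/6-31G(d)//B3LYP-D3(BJ)/def2-SVP in the gas phase that comes to 15.5 kcal/mol. The same method with the other basis set brings a reaction energy in electronic energy between the separate, relaxed molecules of the two sides at M06-2X/def2-TZVP//B3LYP-D3(BJ)/def2-SVP in the gas phase that comes to 16.2 kcal/mol. Another method gives a reaction energy in electronic energy between the separate, relaxed molecules of the two sides at PBE0-D3(BJ)/def2-TZVP//B3LYP-D3(BJ)/def2-SVP in the gas phase that comes to 24.2 kcal/mol. The next in the series yields a reaction energy in electronic energy between the separate, relaxed molecules of the two sides at ωB97M-V/def2-TZVP//B3LYP-D3(BJ)/def2-SVP in the gas phase that comes to 17.0 kcal/mol. The series closes with a reaction energy in electronic energy between the separate, relaxed molecules of the two sides at ωB97X-D/6-311+G(d,p)//B3LYP-D3(BJ)/def2-SVP in the gas phase that comes to 12.2 kcal/mol.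

That leaves the distance of each single point from the geometry's own level, taken in the same order. To begin, in electronic energy in the gas phase, the change from B3LYP-D3(BJ)/def2-SVP to M06-2X/6-31G(d)//B3LYP-D3(BJ)/def2-SVP raises the barrier, counted from the reactant at its lowest located minimum, by 10.2 kcal/mol. With the other basis set on that method, in electronic energy in the gas phase, the change from B3LYP-D3(BJ)/def2-SVP to M06-2X/def2-TZVP//B3LYP-D3(BJ)/def2-SVP raises the barrier, counted from the reactant at its lowest located minimum, by 12.1 kcal/mol. For the next method, in electronic energy in the gas phase, the change from B3LYP-D3(BJ)/def2-SVP to PBE0-D3(BJ)/def2-TZVP//B3LYP-D3(BJ)/def2-SVP raises the barrier, counted from the reactant at its lowest located minimum, by 11.0 kcal/mol. Then, in electronic energy in the gas phase, the change from B3LYP-D3(BJ)/def2-SVP to ωB97M-V/def2-TZVP//B3LYP-D3(BJ)/def2-SVP raises the barrier, counted from the reactant at its lowest located minimum, by 13.7 kcal/mol. Finally, in electronic energy in the gas phase, the change from B3LYP-D3(BJ)/def2-SVP to ωB97X-D/6-311+G(d,p)//B3LYP-D3(BJ)/def2-SVP raises the barrier, counted from the reactant at its lowest located minimum, by 8.7 kcal/mol.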